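In `c1ccc([C:8]#[N+:3][N-:2][C:6](c2ccncc2)=[O:1])cc1>>c1ccc(-[c:8]2[o:1][c:6](-c3ccncc3)[n:2][n:3]2)cc1` the bond to be made is C8-O1, and no bond has to be broken outright.

As drawn, from left to right, this step is a ring closure of an N-acyl nitrile imine to a 1,3,4-oxadiazole.

What is the molecule on the left? It is an open chain with a ring at each end. The chain runs from C8 through N3 and N2 to the carbonyl carbon C6, whose oxygen is O1. C8 carries a phenyl ring and is triple-bonded to N3. C6 carries a pyridine ring, attached through the ring carbon para to its nitrogen. N3 bears a formal positive charge and N2 a formal negative charge, and the molecule as a whole is neutral.

What is the molecule on the right? It has one new ring of five atoms, in the order O1, C6, N2, N3, C8. O1 is now bonded to both carbons, and the two nitrogens stand side by side across from it. The product carries no formal charges.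

What happens to the bonds of the chain? Take the new ring with its double bonds written in place. C8-N3, a triple bond on the left, drops to a double bond. C6-O1 drops to a single bond. N2-C6 rises to a double bond. The new bond C8-O1 closes the ring between the phenyl-bearing carbon and the oxygen of the carbonyl group.

Each reaction energy is taken between the reactant and the product, each at its lowest located minimum; both levels are run on one set of geometries, from B3LYP-D3(BJ)/def2-SVP; the energies are electronic, in the gas phase. At M06-2X/def2-TZVP this step's reaction energy is -36.8 kcal/mol; at ωB97M-V/def2-TZVP it is -40.1 kcal/mol: a shift of -3.3 kcal/mol. Within the class, over 134 counted steps, the median shift is -3.3 kcal/mol and eight of ten fall between -3.6 kcal/mol and -3.1 kcal/mol; among those counted, this step lies inside that span. As to a further step of the class, its reaction energy at M06-2X/def2-TZVP less 3.3 kcal/mol stands for the one at ωB97M-V/def2-TZVP, with a margin of 0.3 kcal/mol, as far as that span reaches from the median; what the margin covers is the shift's spread among the counted steps, not the error of either level. Worked on this step, -36.8 kcal/mol less 3.3 kcal/mol makes -40.1 kcal/mol: the value at ωB97M-V/def2-TZVP, to the tenth.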